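How do I read this reaction, and what can I say about the height of its barrier?

Read the groups off the drawing: `C[O:6][C@@:4]1(CC(F)(F)F)[N:7]=[N:1]1>>C[O:6][C:4]CC(F)(F)F.[N:7]#[N:1]`. As drawn, from left to right, this step is a loss of dinitrogen from a diazirine to a carbene.

The reaction has one reactant on the left and two products on the right. In the reactant, C4 is the carbon to look at, and four bonds leave it. One goes to O6, the oxygen of a methoxy group. A second goes to a methylene carbon, which bears two hydrogens and a trifluoromethyl group with its three fluorine atoms. The remaining two go to N7 and N1. C4 carries no hydrogen.

The reactant is drawn with a three-membered ring. Its members are C4, N7 and N1, and a double bond joins N7 to N1. The two nitrogen atoms look alike in the drawing: each is bonded to C4 and to the other nitrogen, and neither bears any further group. The methoxy group and the side chain with the trifluoromethyl group both sit on C4, the one carbon of the ring.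

Now compare the two sides. Two bonds break, C4-N7 and C4-N1, in the same step. N7-N1 rises to a triple bond. The methyl group and the trifluoromethyl group show the same bonds on both sides of the arrow. On the right, the ring is gone, and N7 and N1 stand as a separate molecule, dinitrogen, with a bond to each other alone. C4 now bears two bonds, one to O6 and one to the methylene carbon, and it is the carbene carbon of the product.

Both barriers count from the reactant at its lowest located minimum, at B3LYP-D3(BJ)/def2-SVP in the gas phase, with geometries and harmonic frequencies of that level; in this class one molecule passes through the saddle point. Added here is the change in zero-point energy, the energy that a molecule's vibrations keep even at absolute zero. A correction of -1.8 kcal/mol leads from 28.0 kcal/mol in electronic energy to 26.2 kcal/mol with zero-point energy. 53 reactions of the class are counted: their median correction is -2.0 kcal/mol, and four of five run from -2.4 kcal/mol to -1.7 kcal/mol. Taking 2.0 kcal/mol off the electronic barrier of each of these reactions gave the one with zero-point energy to within 0.4 kcal/mol in at least four cases in five: the margin to keep. For this reaction the median correction gives 26.0 kcal/mol, the computed barrier 26.2 kcal/mol: a gap of 0.2 kcal/mol, inside the margin.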